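Note to self: one saddle point, several barriers, and I want to keep straight what each of them counts.

Start with the drawing of `CC[C:8]1=[CH:1][CH2:7][CH:5]=[C:4](C)[CH2:6]1`. The ring has six carbons and two double bonds. The hydrogens that leave are H7 on C7 and H6 on C6, and both of these ring carbons are methylene carbons, opposite each other in the ring. C6 sits between C4, which carries the methyl group, and C8, which carries the ethyl group. C7 sits between C1 and C5, two ring carbons that each hold one hydrogen and no substituent.

The whole step as drawn is `CC[C:8]1=[CH:1][CH2:7][CH:5]=[C:4](C)[CH2:6]1>>CC[c:8]1[cH:1][cH:7][cH:5][c:4](C)[cH:6]1.[H][H]`. As drawn, from left to right, this step is a loss of dihydrogen from a cyclohexa-1,4-diene to an arene. So H7-H6 forms, while H7-C7 and C6-H6 break: one new bond, joining two hydrogens that start on opposite ring carbons. Among the ring bonds, C7-C1, C7-C5, C6-C4 and C6-C8 gain double-bond character, while C8-C1 and C5-C4 lose some. On the right, the ring of `CC[c:8]1[cH:1][cH:7][cH:5][c:4](C)[cH:6]1` keeps the ethyl group on C8 and the methyl group on C4, and `[H][H]` stands as a separate molecule.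

How high is the saddle point of this step? From which point on the energy surface is that height counted? How far does the number move when the level of theory changes, and how far with a continuum solvent around the molecule? Where does the step end up in energy?

Energies are given in electronic energy at ωB97M-V/def2-TZVP//B3LYP-D3(BJ)/def2-SVP in the gas phase, unless something else is named, and a barrier is counted from the reactant at its lowest located minimum. On that convention the step has a 50.6 kcal/mol barrier in electronic energy above the reactant at its lowest located minimum at ωB97M-V/def2-TZVP//B3LYP-D3(BJ)/def2-SVP in the gas phase.

Now the starting point of the count. The same saddle point also has a 50.3 kcal/mol barrier in electronic energy above the minimum at the reactant end of the path at ωB97M-V/def2-TZVP//B3LYP-D3(BJ)/def2-SVP in the gas phase.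

Next, keep the geometries fixed and swap the level. On the geometries optimised at B3LYP-D3(BJ)/def2-SVP, the saddle point's and those of the minima on both sides, the barrier in electronic energy above the reactant at its lowest located minimum in the gas phase comes to 46.8 kcal/mol at B3LYP-D3(BJ)/def2-SVP, 51.6 kcal/mol at B3LYP/6-31G(d), 47.2 kcal/mol at B3LYP-D3(BJ)/def2-TZVP, 52.2 kcal/mol at ωB97X-D/def2-TZVP and 50.6 kcal/mol at ωB97M-V/def2-TZVP.

Each of these can also be set against the level that the geometries came from. Take the three shifts one at a time. Going from B3LYP-D3(BJ)/def2-SVP to B3LYP/6-31G(d)//B3LYP-D3(BJ)/def2-SVP, in electronic energy in the gas phase, raises the barrier, counted from the reactant at its lowest located minimum, by 4.8 kcal/mol. Next, going from B3LYP-D3(BJ)/def2-SVP to B3LYP-D3(BJ)/def2-TZVP//B3LYP-D3(BJ)/def2-SVP, in electronic energy in the gas phase, moves the barrier, counted from the reactant at its lowest located minimum, by 0.4 kcal/mol, which counts as about the same. And for the remaining functional, going from B3LYP-D3(BJ)/def2-SVP to ωB97X-D/def2-TZVP//B3LYP-D3(BJ)/def2-SVP, in electronic energy in the gas phase, raises the barrier, counted from the reactant at its lowest located minimum, by 5.4 kcal/mol.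

Solvent comes last. Going from the gas phase to a conductor-like polarizable continuum model of acetonitrile at B3LYP-D3(BJ)/def2-SVP, in electronic energy, moves the barrier, counted from the reactant at its lowest located minimum, by 0.5 kcal/mol, which counts as about the same. Next, going from the gas phase to the SMD (solvation model based on density) continuum model of acetonitrile at B3LYP-D3(BJ)/def2-SVP, in electronic energy, moves the barrier, counted from the reactant at its lowest located minimum, by 0.1 kcal/mol, which counts as about the same. Turning to the second solvent, going from the gas phase to a conductor-like polarizable continuum model of toluene at B3LYP-D3(BJ)/def2-SVP, in electronic energy, moves the barrier, counted from the reactant at its lowest located minimum, by 0.3 kcal/mol, which counts as about the same. And to finish the solvents, going from the gas phase to the SMD (solvation model based on density) continuum model of toluene at B3LYP-D3(BJ)/def2-SVP, in electronic energy, moves the barrier, counted from the reactant at its lowest located minimum, by 0.2 kcal/mol, which counts as about the same.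

That leaves the far end of the path, the arene and the departed dihydrogen. The step has a reaction energy in electronic energy between the minima at the two ends of the path at ωB97M-V/def2-TZVP//B3LYP-D3(BJ)/def2-SVP in the gas phase that comes to 1.1 kcal/mol. It also has a reaction energy in electronic energy between the minima at the two ends of the path at B3LYP-D3(BJ)/def2-SVP in the gas phase that comes to -1.5 kcal/mol.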